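In the drawn reaction `[CH:6]#[N+:5][S-:9].COC[C:8](c1ncco1)=[O:3]>>COC[C@:8]1(c2ncco2)[S:9][N:5]=[CH:6][O:3]1`, hydrogen is the one substituent on C6, and C8 bears a methoxymethyl group and an oxazole ring besides its carbonyl oxygen O3. As drawn, from left to right, this step is a 1,3-dipolar cycloaddition of a nitrile sulfide to a carbonyl group.

The nitrile sulfide `[CH:6]#[N+:5][S-:9]` is a chain of three heavy atoms, C6, N5 and S9. C6 is triply bonded to N5, N5 carries a formal positive charge, and S9, at the other end of the chain, carries a formal negative charge and no substituent. The ketone `COC[C:8](=[O:3])c1ncco1` has no formal charges. Its carbonyl carbon C8 is joined on one side to the ring carbon that lies between the nitrogen and the oxygen of the five-membered oxazole ring, and on the other side to the methylene carbon of the methoxymethyl group.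

The two ends of the chain meet the two atoms of the carbonyl group: C6 bonds to O3, and S9 bonds to C8. Two bonds form, C6-O3 and S9-C8, and no bond breaks. C6-N5 drops from a triple to a double bond, and O3-C8 drops to a single bond. N5 and S9 stay bonded to each other. The product `COC[C@@:8]1(c2ncco2)[O:3][CH:6]=[N:5][S:9]1` contains a new five-membered ring of O3, C6, N5, S9 and C8, and it has no formal charges. C8 is now a stereocentre bearing O3, S9, the methoxymethyl group and the oxazole ring, and C6 bears hydrogen, O3 and N5.

On geometries from B3LYP-D3(BJ)/def2-SVP throughout: electronic energies in the gas phase, with barriers from the separated molecules. This step's barrier reads 10.7 kcal/mol at B3LYP/def2-SVP and 2.9 kcal/mol at B3LYP-D3(BJ)/def2-SVP, a move by -7.8 kcal/mol. The class's own record, 42 steps computed alike: a median move of -7.5 kcal/mol, eight of ten from -8.9 kcal/mol to -5.9 kcal/mol: this step lies inside that span. Add the class's median to a barrier at B3LYP/def2-SVP: in eight of ten or more of these steps the sum lay within 1.6 kcal/mol of the barrier at B3LYP-D3(BJ)/def2-SVP; on a next step of the class allow for as much. For this step too the sum came within the allowance: 3.2 kcal/mol, 0.3 kcal/mol from its barrier at B3LYP-D3(BJ)/def2-SVP; taken as it is, the barrier at B3LYP/def2-SVP misses that at B3LYP-D3(BJ)/def2-SVP by 7.8 kcal/mol; this step is itself among the 42 steps counted.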